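How high is the barrier of this step, and how far does the number differ from one level of theory to another?

The ring in which the bonds change holds six atoms at the saddle point, an endo transition state, and you can read those atoms off the reaction as drawn: `CO/[CH:1]=[CH:3]/[CH:8]=[CH:5]/C.FC(F)C[CH:6]=[O:7]>>CO[C@@H:1]1[CH:3]=[CH:8][C@H:5](C)[O:7][C@@H:6]1CC(F)F`. Going round, C1, C3, C8 and C5 are the four chain carbons of the diene, and O7 and C6 are the carbonyl oxygen and carbon of the aldehyde. C1 carries the methoxy group, C5 the methyl group and C6 the difluoroethyl group. Two bonds form, C1-C6 and C5-O7. C3-C8 rises to a double bond, while C1-C3, C8-C5 and C6-O7 each drop to a single bond.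

As drawn, from left to right, this step is a hetero-Diels-Alder reaction of a diene with a heterodienophile.

The saddle point and the minima on both sides were optimised at B3LYP-D3(BJ)/def2-SVP, and every other level here is a single point on those structures. So two questions are open. How high is the barrier at the geometry's own level? And what does each other level give for the same structures?

Energies need a convention: unless something else is named, barriers are counted from the separated molecules and given in electronic energy, in the gas phase, at B3LYP-D3(BJ)/def2-SVP. The geometry's own level gives an 18.0 kcal/mol barrier at B3LYP-D3(BJ)/def2-SVP in the gas phase, in electronic energy, above the separated molecules. For the step as a whole, it gives a -23.2 kcal/mol reaction energy at B3LYP-D3(BJ)/def2-SVP in the gas phase, in electronic energy, between the separate, relaxed molecules of the two sides.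

Now take the other levels by name, beginning with the one that shares the basis set and the name of the functional. The saddle point there stands at a 26.7 kcal/mol barrier at B3LYP/def2-SVP//B3LYP-D3(BJ)/def2-SVP in the gas phase, in electronic energy, above the separated molecules. With B3LYP-D3(BJ)/def2-SVP as the reference, B3LYP/def2-SVP//B3LYP-D3(BJ)/def2-SVP gives a barrier, counted from the separated molecules, that is 8.7 kcal/mol higher, in electronic energy in the gas phase. The two sides of the reaction are separated by a -15.8 kcal/mol reaction energy at B3LYP/def2-SVP//B3LYP-D3(BJ)/def2-SVP in the gas phase, in electronic energy, between the separate, relaxed molecules of the two sides.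

Another functional comes next, in two basis sets. With the basis set of the geometry, the calculation has a 16.5 kcal/mol barrier at PBE0-D3(BJ)/def2-SVP//B3LYP-D3(BJ)/def2-SVP in the gas phase, in electronic energy, above the separated molecules. With B3LYP-D3(BJ)/def2-SVP as the reference, PBE0-D3(BJ)/def2-SVP//B3LYP-D3(BJ)/def2-SVP gives a barrier, counted from the separated molecules, that is 1.5 kcal/mol lower, in electronic energy in the gas phase. Its figure for the whole step is a -30.5 kcal/mol reaction energy at PBE0-D3(BJ)/def2-SVP//B3LYP-D3(BJ)/def2-SVP in the gas phase, in electronic energy, between the separate, relaxed molecules of the two sides.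

Now change the basis set and keep that functional. This yields a 19.3 kcal/mol barrier at PBE0-D3(BJ)/def2-TZVP//B3LYP-D3(BJ)/def2-SVP in the gas phase, in electronic energy, above the separated molecules. With B3LYP-D3(BJ)/def2-SVP as the reference, PBE0-D3(BJ)/def2-TZVP//B3LYP-D3(BJ)/def2-SVP gives a barrier, counted from the separated molecules, that is 1.3 kcal/mol higher, in electronic energy in the gas phase. The whole step comes to a -26.0 kcal/mol reaction energy at PBE0-D3(BJ)/def2-TZVP//B3LYP-D3(BJ)/def2-SVP in the gas phase, in electronic energy, between the separate, relaxed molecules of the two sides.

Two levels remain, and each differs from the geometry's own in both functional and basis set. One of them places the saddle point at a 23.7 kcal/mol barrier at M06-2X/def2-TZVP//B3LYP-D3(BJ)/def2-SVP in the gas phase, in electronic energy, above the separated molecules. With B3LYP-D3(BJ)/def2-SVP as the reference, M06-2X/def2-TZVP//B3LYP-D3(BJ)/def2-SVP gives a barrier, counted from the separated molecules, that is 5.7 kcal/mol higher, in electronic energy in the gas phase. For the whole step it has a -25.2 kcal/mol reaction energy at M06-2X/def2-TZVP//B3LYP-D3(BJ)/def2-SVP in the gas phase, in electronic energy, between the separate, relaxed molecules of the two sides.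

The remaining one brings a 22.8 kcal/mol barrier at ωB97X-D/6-311+G(d,p)//B3LYP-D3(BJ)/def2-SVP in the gas phase, in electronic energy, above the separated molecules. With B3LYP-D3(BJ)/def2-SVP as the reference, ωB97X-D/6-311+G(d,p)//B3LYP-D3(BJ)/def2-SVP gives a barrier, counted from the separated molecules, that is 4.8 kcal/mol higher, in electronic energy in the gas phase. Its value for the whole step is a -24.9 kcal/mol reaction energy at ωB97X-D/6-311+G(d,p)//B3LYP-D3(BJ)/def2-SVP in the gas phase, in electronic energy, between the separate, relaxed molecules of the two sides.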